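`C[N-:3][N+:1]#[C:9]c1cccc(C#N)c1.COC(=O)[C:5]#[N:2]`

Take a look at what sits on the reacting atoms, as you would at the board. On one partner, N3 carries a methyl group and the formal negative charge, N1 carries the formal positive charge, and C9 bears a benzene ring with a cyano group of its own in the meta position. On the other partner, C5 carries the ester group and is triply bonded to N2. Here is the reaction as drawn: `C[N-:3][N+:1]#[C:9]c1cccc(C#N)c1.COC(=O)[C:5]#[N:2]>>COC(=O)[c:5]1[n:3](C)[n:1][c:9](-c2cccc(C#N)c2)[n:2]1`.

What has to happen? Two bonds form, C9-N2 and N3-C5. Count the atoms N3, N1, C9, N2 and C5 in the product and you have a five-membered ring, with the methyl group still on N3 and the ester group still on C5. And the cyano group on the benzene ring? As drawn, it comes through unchanged. The step drawn here, read from left to right, is a 1,3-dipolar cycloaddition of a nitrile imine to a cyano group.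

The saddle point and the minima on both sides were optimised at B3LYP-D3(BJ)/def2-SVP, and every other level is a single point on those geometries. How high is the barrier at that level? What does M06-2X/6-31G(d) give as a single point, and what does M06-2X/def2-TZVP give? How far does each lie from the geometry's own level?

What follows is electronic energy at B3LYP-D3(BJ)/def2-SVP in the gas phase, with each barrier counted from the complex of the two partners, wherever nothing else is named. Your reference value is a barrier of 8.6 kcal/mol in electronic energy above the complex of the two partners at B3LYP-D3(BJ)/def2-SVP in the gas phase. The first single point gives you a barrier of 9.9 kcal/mol in electronic energy above the complex of the two partners at M06-2X/6-31G(d)//B3LYP-D3(BJ)/def2-SVP in the gas phase. The second single point gives you a barrier of 10.5 kcal/mol in electronic energy above the complex of the two partners at M06-2X/def2-TZVP//B3LYP-D3(BJ)/def2-SVP in the gas phase.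

Now look at the two ends of the path. The reference value here is a reaction energy of -84.4 kcal/mol in electronic energy between the minima at the two ends of the path at B3LYP-D3(BJ)/def2-SVP in the gas phase. The first single point brings a reaction energy of -91.9 kcal/mol in electronic energy between the minima at the two ends of the path at M06-2X/6-31G(d)//B3LYP-D3(BJ)/def2-SVP in the gas phase. The second brings a reaction energy of -87.6 kcal/mol in electronic energy between the minima at the two ends of the path at M06-2X/def2-TZVP//B3LYP-D3(BJ)/def2-SVP in the gas phase.

Back to the barrier, then: what separates each single point from the geometry's own level? Take the two in the same order as before. For the first of them, going from B3LYP-D3(BJ)/def2-SVP to M06-2X/6-31G(d)//B3LYP-D3(BJ)/def2-SVP, in electronic energy in the gas phase, raises the barrier, counted from the complex of the two partners, by 1.3 kcal/mol. For the second, going from B3LYP-D3(BJ)/def2-SVP to M06-2X/def2-TZVP//B3LYP-D3(BJ)/def2-SVP, in electronic energy in the gas phase, raises the barrier, counted from the complex of the two partners, by 1.9 kcal/mol.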